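`Fc1ccccc1[C@:7]12O[C@H:2]([CH:6]=[CH:5]1)[C:3](C(F)(F)F)=[C:1]2C(F)(F)F`

I start with the drawing. C7 is a bridgehead carbon. It carries the fluorophenyl ring and the bridging oxygen, and it is bonded to C5 and C1. C2 is the other bridgehead. It carries one hydrogen and the same oxygen, and it is bonded to C6 and C3. C1 and C3 share a double bond, and each holds a trifluoromethyl group. C5 and C6 share the other double bond.

Here is the step as drawn: `Fc1ccccc1[C@:7]12O[C@H:2]([CH:6]=[CH:5]1)[C:3](C(F)(F)F)=[C:1]2C(F)(F)F>>Fc1ccccc1-[c:7]1o[cH:2][cH:6][cH:5]1.FC(F)(F)[C:3]#[C:1]C(F)(F)F`.

As drawn, from left to right, this step is a retro-Diels-Alder loss of an alkyne from a 7-oxanorbornadiene to a furan.

So C7-C1 and C2-C3 are the two bonds that must break. The atoms C7, C5, C6 and C2 stay with the oxygen and end up in the furan. C1 and C3 leave as the alkyne, with both trifluoromethyl groups.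

What should happen? The forecaster reasoned that the two bonds would break in one continuous stage through a single transition state. It argued that C7 would share any electron deficiency or radical character with the aryl ring and the oxygen lone pair. C2 would have only the oxygen for that. The forecaster concluded that C7-C1, the better stabilised bond, should give way ahead of C2-C3. The forecaster assumed that in electronic energy the adduct would lie below the separated furan and alkyne, so the step would be uphill and the transition state should be late. The forecaster reasoned that the gain of the furan ring would hold the barrier down.

I need a scale for the energies. Energies are given in electronic energy at B3LYP-D3(BJ)/def2-SVP in the gas phase, unless something else is named, and a barrier is counted from the minimum at the reactant end of the path. I need one for the bonds as well. By bond order is meant the Wiberg bond order in the IAO basis.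

Now I walk the path from the reactant end. Where does the transition state lie? The transition state comes at 48% of the stretch of the path in which the bonds change.

I look at C7-C1 and C2-C3, and at 49% of the stretch of the path in which the bonds change the electronic energy at B3LYP-D3(BJ)/def2-SVP in the gas phase is 28.0 kcal/mol above the minimum at the reactant end of the path, with C7-C1 at 2.36 Å (bond order 0.26), C2-C3 at 2.04 Å (0.42).

The blind forecast that the transition state would be late holds: judged by how far the bond changes have come, the transition state is late.

How high is the top? The saddle point carries a barrier of 28.1 kcal/mol in electronic energy above the minimum at the reactant end of the path at B3LYP-D3(BJ)/def2-SVP in the gas phase. Beside it comes a barrier of 35.2 kcal/mol in electronic energy above the minimum at the reactant end of the path at ωB97M-V/def2-TZVP//B3LYP-D3(BJ)/def2-SVP in the gas phase.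

As to the height, the blind forecast of 31.0 kcal/mol for the barrier in electronic energy above the minimum at the reactant end of the path at B3LYP-D3(BJ)/def2-SVP in the gas phase came out 2.9 kcal/mol too high.

The blind forecast that the path would run in one stage holds: the path runs in one stage.

Do the two breaking bonds change together or one after the other? C7-C1 reaches half of its change at 34% of the stretch of the path in which the bonds change, and C2-C3 reaches half of its change at 46% of that stretch.

On the sequence of the breaks, the blind forecast that C7-C1 would change before C2-C3 along the path has the numbers leaning in its favour: they put C7-C1 ahead, though not by enough on every measure for a firm call.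

Then I read C7-C1 and C2-C3 again, and at 99% of the stretch of the path in which the bonds change the electronic energy at B3LYP-D3(BJ)/def2-SVP in the gas phase is 18.2 kcal/mol above the minimum at the reactant end of the path, with C7-C1 at 2.77 Å (bond order 0.05), C2-C3 at 2.69 Å (0.06).

The point at 99% of that stretch is not the path's end: its energy stands 7.1 kcal/mol above the minimum at the product end of the path. The calculation gives a reaction energy of 11.1 kcal/mol in electronic energy between the minima at the two ends of the path at B3LYP-D3(BJ)/def2-SVP in the gas phase.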